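Student: What are the molecules in this step, and which bonds change between them?

Tutor: Start with the groups that sit on the reacting atoms, and read them off the step as drawn: `FC(F)[C:6]#[N+:7][S-:3].O=S(=O)(c1ccc(Cl)cc1)[C:1]#[N:8]>>O=S(=O)(c1ccc(Cl)cc1)[c:1]1[s:3][n:7][c:6](C(F)F)[n:8]1`. As drawn, from left to right, this step is a 1,3-dipolar cycloaddition of a nitrile sulfide to a nitrile. The nitrile sulfide carries a difluoromethyl group on C6. C6 is joined by a triple bond to N7, which bears a formal positive charge, and N7 is bonded to S3, which bears a formal negative charge. In the nitrile, C1 is joined by a triple bond to N8 and is also bonded to the sulfur of a sulfonyl group. That sulfur holds two oxygens and a phenyl ring, and the ring has a chlorine para to the sulfur. S3 and N8 carry no further group.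

The product is one molecule built on a five-membered ring. Two bonds form: C6-N8 and S3-C1. The ring runs through S3, N7, C6, N8 and C1 and closes back to S3. No bond is broken outright. C6-N7 and N8-C1, each drawn triple on the reactant side, are ring bonds in the product, each drawn double in one way of writing the ring. The formal charges on N7 and S3 are gone. In the product, C6 bears the difluoromethyl group and C1 the sulfonyl group, with N8 between these two ring carbons.

Reaction energies are differences between the separate, relaxed molecules of the two sides; one set of geometries, optimised at B3LYP-D3(BJ)/def2-SVP, serves both levels; electronic energies in the gas phase are used throughout. For this step the calculation gives a reaction energy of -67.4 kcal/mol at M06-2X/def2-TZVP and of -72.3 kcal/mol at ωB97M-V/def2-TZVP: the reaction energy shifts by -4.9 kcal/mol. Over 61 counted steps of this class, the same change of level shifts the reaction energy by -5.0 kcal/mol in the median, by -5.6 kcal/mol to -4.2 kcal/mol in eight of ten; this step is among those counted and lies inside that span. For a further step of this class, the class's rule gives that step's reaction energy at ωB97M-V/def2-TZVP as the one at M06-2X/def2-TZVP less 5.0 kcal/mol, allowing 0.8 kcal/mol (how far that span reaches from its median); that margin is on the change of level alone. On this step: -67.4 kcal/mol less 5.0 kcal/mol gives -72.4 kcal/mol, where ωB97M-V/def2-TZVP gives -72.3 kcal/mol, 0.1 kcal/mol away, inside the margin.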